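Here is the step as drawn: `Fc1ccc([C:5]#[N+:1][CH2-:4])cc1.C1CC1[C:9]#[CH:6]>>Fc1ccc([C:5]2=[N:1][CH2:4][C:9](C3CC3)=[CH:6]2)cc1`. C5 carries the fluorophenyl ring and sits next to N1. C4 is a plain methylene end on the other side of N1, with no group on it. On the alkyne, C9 carries the cyclopropyl group and C6 carries a lone hydrogen. The new bonds are C5-C6 and C4-C9. The product has a five-membered ring with the two groups still attached. The step drawn here, read from left to right, is a 1,3-dipolar cycloaddition of a nitrile ylide to an alkyne.

The forecaster reasoned that the highest occupied orbital of the dipole would lie high and sit on C4 (probably the wrong end, since in such a nitrile ylide that orbital is usually largest on the nitrile carbon, C5); it expected donation from that orbital into the empty orbital of the alkyne to govern the step. The forecaster judged a simple alkyl-substituted alkyne to be a poor acceptor. It thought the dipole would pay a low distortion cost, since it should already be bent toward the geometry it needs. The forecaster expected the aryl group on C5 to slow the dipole somewhat. The forecaster reasoned that turning a formally zwitterionic dipole and a triple bond into two new sigma bonds and a ring would make the reaction strongly downhill. The forecaster expected the lost aryl conjugation of the dipole to temper that release.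

For the figures that come next, unless the sentence names something else, read every energy as electronic energy at ωB97M-V/def2-TZVP on geometries from B3LYP-D3(BJ)/def2-SVP in the gas phase and every barrier as measured from the separated molecules. The step faces a 9.8 kcal/mol barrier at ωB97M-V/def2-TZVP//B3LYP-D3(BJ)/def2-SVP in the gas phase, in electronic energy, above the separated molecules. The blind forecast of 9.0 kcal/mol for the barrier in electronic energy above the separated molecules at ωB97M-V/def2-TZVP//B3LYP-D3(BJ)/def2-SVP in the gas phase came out 0.8 kcal/mol too low, which counts as a hit.

That figure is bare electronic energy, and a chemist planning a reaction will ask what the other kinds of energy do to it. Zero-point energy comes first, and the step then faces a 10.4 kcal/mol barrier at ωB97M-V/def2-TZVP//B3LYP-D3(BJ)/def2-SVP in the gas phase, in electronic energy with zero-point energy, above the separated molecules. The enthalpy of activation is the heat content of the saddle point minus that of the separated molecules, with zero-point and thermal motion included. Enthalpy puts the step at a 10.3 kcal/mol barrier at ωB97M-V/def2-TZVP//B3LYP-D3(BJ)/def2-SVP in the gas phase, in enthalpy, above the separated molecules. Free energy brings a 21.1 kcal/mol barrier at ωB97M-V/def2-TZVP//B3LYP-D3(BJ)/def2-SVP in the gas phase, in free energy (harmonic, 1 atm), above the separated molecules. Going from electronic energy to free energy (harmonic, 1 atm) at B3LYP-D3(BJ)/def2-SVP in the gas phase raises the barrier, counted from the separated molecules, by 11.3 kcal/mol. Treating the low modes after Grimme gives a 23.0 kcal/mol barrier at ωB97M-V/def2-TZVP//B3LYP-D3(BJ)/def2-SVP in the gas phase, in free energy (low modes after Grimme, 1 atm), above the separated molecules. The standard state is the last switch: the harmonic treatment gives a 19.2 kcal/mol barrier at ωB97M-V/def2-TZVP//B3LYP-D3(BJ)/def2-SVP in the gas phase, in free energy (harmonic, 1 M), above the separated molecules, and the Grimme treatment gives a 21.1 kcal/mol barrier at ωB97M-V/def2-TZVP//B3LYP-D3(BJ)/def2-SVP in the gas phase, in free energy (low modes after Grimme, 1 M), above the separated molecules.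

Now hold the geometries fixed and change only the method. On the geometries optimised at B3LYP-D3(BJ)/def2-SVP, the saddle point's and those of the minima on both sides, the barrier in electronic energy above the separated molecules in the gas phase comes to 7.2 kcal/mol at B3LYP-D3(BJ)/def2-SVP, 11.5 kcal/mol at B3LYP/6-31G(d), 5.9 kcal/mol at B3LYP-D3(BJ)/6-31G(d) and 9.8 kcal/mol at ωB97M-V/def2-TZVP. Two of those figures can be set against the method that built the geometries. With B3LYP-D3(BJ)/def2-SVP as the reference, B3LYP/6-31G(d)//B3LYP-D3(BJ)/def2-SVP gives a barrier, counted from the separated molecules, that is 4.3 kcal/mol higher, in electronic energy in the gas phase. With B3LYP-D3(BJ)/def2-SVP as the reference, B3LYP-D3(BJ)/6-31G(d)//B3LYP-D3(BJ)/def2-SVP gives a barrier, counted from the separated molecules, that is 1.3 kcal/mol lower, in electronic energy in the gas phase.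

Continuum solvent comes last, with two models for each of two solvents. Going from the gas phase to a conductor-like polarizable continuum model of acetonitrile at B3LYP-D3(BJ)/def2-SVP, in electronic energy, raises the barrier, counted from the separated molecules, by 1.5 kcal/mol. Going from the gas phase to the SMD (solvation model based on density) continuum model of acetonitrile at B3LYP-D3(BJ)/def2-SVP, in electronic energy, raises the barrier, counted from the separated molecules, by 1.6 kcal/mol. Going from the gas phase to a conductor-like polarizable continuum model of toluene at B3LYP-D3(BJ)/def2-SVP, in electronic energy, moves the barrier, counted from the separated molecules, by 0.8 kcal/mol: the two values count as about the same. Going from the gas phase to the SMD (solvation model based on density) continuum model of toluene at B3LYP-D3(BJ)/def2-SVP, in electronic energy, raises the barrier, counted from the separated molecules, by 1.3 kcal/mol.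

That leaves where the step leads. The path ends with a -93.2 kcal/mol reaction energy at ωB97M-V/def2-TZVP//B3LYP-D3(BJ)/def2-SVP in the gas phase, in electronic energy, between the minima at the two ends of the path. A second figure is a -89.3 kcal/mol reaction energy at B3LYP-D3(BJ)/def2-SVP in the gas phase, in electronic energy, between the minima at the two ends of the path. The step also shows a -96.4 kcal/mol reaction energy at ωB97M-V/def2-TZVP//B3LYP-D3(BJ)/def2-SVP in the gas phase, in electronic energy, between the separate, relaxed molecules of the two sides. The blind forecast of -70.0 kcal/mol for the reaction energy in electronic energy between the separate, relaxed molecules of the two sides at ωB97M-V/def2-TZVP//B3LYP-D3(BJ)/def2-SVP in the gas phase came out 26.4 kcal/mol too high.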